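`CO[C:6](=[CH2:1])[N-:3][N+:8]#[C:2]c1ccncc1`

Start at the methylene end of the reactant. C1 is a terminal methylene carbon, doubly bonded to C6. C6 carries a methoxy group and is bonded to N3, which bears a formal negative charge. N3 is joined to N8, which bears a formal positive charge and is triply bonded to C2. C2 carries a pyridine ring, attached through the ring carbon opposite the ring nitrogen.

The drawn change is `CO[C:6](=[CH2:1])[N-:3][N+:8]#[C:2]c1ccncc1>>CO[C:6]1=[N:3][N:8]=[C:2](c2ccncc2)[CH2:1]1`. As drawn, from left to right, this step is a 1,5-electrocyclisation of an N-vinyl nitrile imine.

The product has a five-membered ring. The new bond is C2-C1, between the methylene carbon and the carbon bearing the pyridine ring. As drawn, C6-C1 drops to a single bond and N3-C6 rises to a double bond. C2-N8, triple in the reactant, is double in the product.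

How high is the saddle point on the way to that ring? The level is ωB97M-V/def2-TZVP//B3LYP-D3(BJ)/def2-SVP in the gas phase, the energies are given in electronic energy and a barrier is counted from the reactant at its lowest located minimum, unless something else is named. For this step the calculation gives a barrier that comes to 13.3 kcal/mol in electronic energy above the reactant at its lowest located minimum at ωB97M-V/def2-TZVP//B3LYP-D3(BJ)/def2-SVP in the gas phase.

What becomes of that number once zero-point energy is included? The same saddle point then has a barrier that comes to 12.6 kcal/mol in electronic energy with zero-point energy above the reactant at its lowest located minimum at ωB97M-V/def2-TZVP//B3LYP-D3(BJ)/def2-SVP in the gas phase.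

And in enthalpy? The enthalpy of activation is the enthalpy of the saddle point minus that of the reactant, with zero-point and thermal contributions on top of the electronic energy. Here the step has a barrier that comes to 12.0 kcal/mol in enthalpy above the reactant at its lowest located minimum at ωB97M-V/def2-TZVP//B3LYP-D3(BJ)/def2-SVP in the gas phase. With the geometries' own functional and basis set, going from electronic energy to enthalpy at B3LYP-D3(BJ)/def2-SVP in the gas phase lowers the barrier, counted from the reactant at its lowest located minimum, by 1.3 kcal/mol.

Where does the step stand in free energy? The harmonic treatment gives a barrier that comes to 14.0 kcal/mol in free energy (harmonic, 1 atm) above the reactant at its lowest located minimum at ωB97M-V/def2-TZVP//B3LYP-D3(BJ)/def2-SVP in the gas phase. With the low modes treated separately, the step shows a barrier that comes to 13.4 kcal/mol in free energy (low modes after Grimme, 1 atm) above the reactant at its lowest located minimum at ωB97M-V/def2-TZVP//B3LYP-D3(BJ)/def2-SVP in the gas phase.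

What does the standard state do to these two values? The harmonic route now leads to a barrier that comes to 14.0 kcal/mol in free energy (harmonic, 1 M) above the reactant at its lowest located minimum at ωB97M-V/def2-TZVP//B3LYP-D3(BJ)/def2-SVP in the gas phase. The route through the low modes leads to a barrier that comes to 13.4 kcal/mol in free energy (low modes after Grimme, 1 M) above the reactant at its lowest located minimum at ωB97M-V/def2-TZVP//B3LYP-D3(BJ)/def2-SVP in the gas phase.

What happens when the geometries stay fixed and only the level of the energy changes? The barrier in electronic energy above the reactant at its lowest located minimum in the gas phase, always with the saddle point and the minima on both sides as optimised at B3LYP-D3(BJ)/def2-SVP, comes to 16.3 kcal/mol at B3LYP-D3(BJ)/def2-SVP, 15.8 kcal/mol at B3LYP/6-31G(d), 13.9 kcal/mol at B3LYP-D3(BJ)/6-31G(d), 18.1 kcal/mol at M06-2X/def2-TZVP and 13.3 kcal/mol at ωB97M-V/def2-TZVP.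

How large is each shift against the level of the geometries? Three of them can be set out in turn. Taking the plain functional, from B3LYP-D3(BJ)/def2-SVP to B3LYP/6-31G(d)//B3LYP-D3(BJ)/def2-SVP the barrier, counted from the reactant at its lowest located minimum, moves by 0.5 kcal/mol: the two values count as about the same; both barriers are in electronic energy in the gas phase. Next, from B3LYP-D3(BJ)/def2-SVP to B3LYP-D3(BJ)/6-31G(d)//B3LYP-D3(BJ)/def2-SVP the barrier, counted from the reactant at its lowest located minimum, falls by 2.4 kcal/mol; both barriers are in electronic energy in the gas phase. Then, from B3LYP-D3(BJ)/def2-SVP to M06-2X/def2-TZVP//B3LYP-D3(BJ)/def2-SVP the barrier, counted from the reactant at its lowest located minimum, rises by 1.8 kcal/mol; both barriers are in electronic energy in the gas phase.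

Where does the step lead? The path has a reaction energy of -46.2 kcal/mol in electronic energy between the minima at the two ends of the path at B3LYP-D3(BJ)/def2-SVP in the gas phase. The step ends with a reaction energy of -57.8 kcal/mol in electronic energy between the minima at the two ends of the path at ωB97M-V/def2-TZVP//B3LYP-D3(BJ)/def2-SVP in the gas phase.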